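`C[c:5]1[cH:7][cH:2]c(=O)o[cH:3]1.COB(OC)[C:4]#[CH:1]>>COB(OC)[C:4]1=[CH:1][C@H:2]2C(=O)O[C@@H:3]1[C:5](C)=[CH:7]2`

`O=c1o[cH:3][c:5](C(F)(F)F)[cH:7][cH:2]1.COB(OC)[C:4]#[CH:1]>>COB(OC)[C:4]1=[CH:1][C@@H:2]2C(=O)O[C@H:3]1[C:5](C(F)(F)F)=[CH:7]2`

Read from left to right, both reactions drawn here are of one class: each is a Diels-Alder reaction of a 2-pyrone with an alkyne.

One group separates the two reactions: the methyl member has a methyl group on C5 of the pyrone, and the trifluoromethyl member has a trifluoromethyl group there. Everything else in the drawings is shared. The pyrone is a six-membered ring of five carbons and one oxygen, with a carbonyl carbon next to the ring oxygen. Going round from that carbonyl carbon, the ring runs through C2, C7, C5 and C3 and back to the ring oxygen, and C2, C7 and C3 each carry a hydrogen. The partner in both members is an alkyne: C1 is the terminal carbon with its hydrogen, and C4 carries a boron atom with two methoxy groups.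

Two bonds form, C2-C1 and C3-C4, and the drawing shows none breaking. In the same step C7-C5 rises to a double bond, C2-C7 and C5-C3 drop to single bonds, and the triple bond C1-C4 becomes a double bond. The varied group stands on C5, which gains no new bond to the alkyne; C5 is next to C3, an atom that gains one. Each product is a bicyclic lactone: C2 and C3 are bridgeheads joined by three two-atom bridges, namely C1-C4, C7-C5, and the ester link of carbonyl carbon and ring oxygen. The boron group sits on C4 of that bridge.

Both members' barriers are counted from the separated molecules; each structure is the one optimised at B3LYP-D3(BJ)/def2-SVP, whatever the level of its energy; at 1.0 kcal/mol or less a gap counts as too close to call; all barriers here are electronic energies in the gas phase.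

The methyl member's barrier stands at 14.0 kcal/mol and the trifluoromethyl member's at 14.3 kcal/mol at B3LYP-D3(BJ)/def2-SVP, a gap of 0.3 kcal/mol: too close to call.

At B3LYP-D3(BJ)/def2-TZVP, the methyl member has a barrier of 18.3 kcal/mol and the trifluoromethyl member one of 19.5 kcal/mol: the methyl member has the lower one, by 1.2 kcal/mol.

With the change of level the methyl member's barrier moves by +4.3 kcal/mol and the trifluoromethyl member's by +5.2 kcal/mol; the gap, the trifluoromethyl member's barrier less the methyl member's, goes from +0.3 kcal/mol to +1.2 kcal/mol: a move of 0.9 kcal/mol.

With 533 pairs of 315 reactions of this class counted, a gap moves by 0.5 kcal/mol in the median where a barrier moves by 3.7 kcal/mol (sizes alone), and by 1.0 kcal/mol or less in eight pairs of ten; among the 344 pairs with a called gap at B3LYP-D3(BJ)/def2-SVP the order is the same at B3LYP-D3(BJ)/def2-TZVP for 296, the other way round for none and too close to call for 48; the count holds this pair too.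

As for a further pair of this class, carry the gap over from B3LYP-D3(BJ)/def2-SVP to B3LYP-D3(BJ)/def2-TZVP unchanged and allow 1.0 kcal/mol, which covers eight cases of ten; a single barrier is another matter: its median move, 3.7 kcal/mol, is at least twice the gap's, 0.5 kcal/mol; none of these numbers says how accurate either level is.

This pair's own move of the gap, 0.9 kcal/mol, lies within the 1.0 kcal/mol of eight in ten; the order of the two is too close to call at B3LYP-D3(BJ)/def2-SVP and called at B3LYP-D3(BJ)/def2-TZVP, with the methyl member the lower.

How often such an estimate holds was counted on some computed cases of the class; for further cases it may hold less often.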